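`C[C:8]1=[CH:6][CH:5]=[CH:1]C1.CCC[CH:3]=[O:4]`

The single change between the two structures is the group on C8: a methyl group in one member, a methoxy group in the other. The methyl member is drawn as `C[C:8]1=[CH:6][CH:5]=[CH:1]C1.CCC[CH:3]=[O:4]>>CCC[C@@H:3]1[C@:8]2(C)C[C@@H:1]([CH:5]=[CH:6]2)[O:4]1`, and the methoxy member as `CO[C:8]1=[CH:6][CH:5]=[CH:1]C1.CCC[CH:3]=[O:4]>>CCC[C@H:3]1[C@@:8]2(OC)C[C@H:1]([CH:5]=[CH:6]2)[O:4]1`. In both, C8 belongs to a five-membered ring and forms one terminus of the diene that runs through C6 and C5 to C1. The partner in both is the same aldehyde, in which C3 bears a propyl group and is double-bonded to O4. Two bonds form: C8-C3 and C1-O4. Within the diene, C8-C6 and C5-C1 drop to single bonds and C6-C5 rises to a double bond, while C3-O4 drops to a single bond. The varied group stands directly on a reacting atom: C8 gains a bond to C3, and C1, the other terminus, gains a bond to O4.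

What does exchanging one group for the other on C8 do to the barrier? Does the effect stay at C8-C3, or does it reach C1-O4 as well? And where does the step end in each member? The level is ωB97M-V/def2-TZVP//B3LYP-D3(BJ)/def2-SVP in the gas phase, the energies are given in electronic energy and a barrier is counted from the separated molecules, unless something else is named. Across the pair, from the methyl member to the methoxy member the barrier in electronic energy above the separated molecules at ωB97M-V/def2-TZVP//B3LYP-D3(BJ)/def2-SVP in the gas phase goes up by 2.2 kcal/mol, from 23.5 kcal/mol to 25.7 kcal/mol.

Next come the two transition states, each taken on its own terms. In the methyl member the reacting atoms form a ring of six atoms, exo with respect to the propyl group. In the methoxy member the reacting atoms form a ring of six atoms, exo with respect to the propyl group. The transition state is central in both members.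

The bonds can now be taken one at a time, and a word on the measure is needed: the bond orders are of Wiberg's kind, in the IAO basis, at B3LYP-D3(BJ)/def2-SVP. How far has C8-C3, the bond at the carbon that carries the group, come in each member? How far has C1-O4 come, at the other terminus? And how evenly do the two bonds change? For these quantities, the two members are about the same in the mean share of their change in bond order that the two forming bonds have made, the share of its change in bond order that C8-C3 has made, the share of its change in bond order that C1-O4 has made and the synchronicity, all at the transition state.

Where does the step end? In each product C8 and C1 are linked through a bridge of C3 and O4, and C6-C5 is the remaining carbon-carbon double bond. For the energy of that step, the reaction energy in electronic energy between the separate, relaxed molecules of the two sides at ωB97M-V/def2-TZVP//B3LYP-D3(BJ)/def2-SVP in the gas phase for the methyl member, -10.4 kcal/mol, is lower than that for the methoxy member, -7.5 kcal/mol.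

Taken at the geometry's own level, the barrier in electronic energy above the separated molecules at B3LYP-D3(BJ)/def2-SVP in the gas phase for the methoxy member, 22.3 kcal/mol, is higher than that for the methyl member, 20.4 kcal/mol.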